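`C[C@H:5]1[CH:3]=[CH:7][CH2:4][N:1]=[N:2]1>>C/[CH:5]=[CH:3]/[CH:7]=[CH2:4].[N:1]#[N:2]`

`c1cc([C@H:5]2[CH:3]=[CH:7][CH2:4][N:1]=[N:2]2)co1>>c1cc(/[CH:5]=[CH:3]/[CH:7]=[CH2:4])co1.[N:2]#[N:1]`

The two reactions drawn here belong to one class: read from left to right, each is a retro-Diels-Alder loss of dinitrogen from a 3,6-dihydropyridazine to a diene.

In the methyl member and the 3-furyl member alike, the starting ring is the same: a six-membered ring with two neighbouring nitrogens joined by a double bond and one carbon-carbon double bond opposite them. Walking round it, N2 is bonded to C5, C5 to C3, C3 is double-bonded to C7, C7 is bonded to C4, and C4 is bonded to N1. Two bonds break in each reaction, C5-N2 and C4-N1, and no atoms that were apart become bonded. N1 and N2 leave as dinitrogen, joined by a triple bond. In the four-carbon chain that remains, C3-C7 drops to a single bond, C5-C3 rises to a double bond and C7-C4 rises to a double bond. C4 carries two hydrogens and becomes the bare methylene end of the diene. The one thing changed is the group on C5. The methyl member has a methyl group there; the 3-furyl member has a 3-furyl group, a five-membered ring with one oxygen. Either group sits directly on an atom that loses a bond, and C5 also holds one hydrogen. The other product is a diene, running from C5 to C4, with the group still on C5.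

The level and the medium stay the same throughout: B3LYP-D3(BJ)/def2-SVP, in the gas phase; either member's barrier starts from the reactant at its lowest located minimum; both kinds of energy are computed on one set of geometries, optimised at B3LYP-D3(BJ)/def2-SVP, with the harmonic frequencies from there; two barriers that lie 1.0 kcal/mol or less apart count as too close to call; a zero-point-corrected energy holds the electronic energy and the zero-point energy of the harmonic vibrations.

In electronic energy the barrier is 8.4 kcal/mol for the methyl member and 5.8 kcal/mol for the 3-furyl member; the gap is 2.6 kcal/mol, and the lower barrier is the 3-furyl member's.

For the methyl member the barrier in the zero-point-corrected energy is 6.7 kcal/mol, for the 3-furyl member it is 4.1 kcal/mol, a gap of 2.6 kcal/mol with the 3-furyl member as the lower.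

From electronic energy to the zero-point-corrected energy the methyl member's barrier moves by -1.7 kcal/mol and the 3-furyl member's by -1.7 kcal/mol; the gap, the 3-furyl member's barrier less the methyl member's, stays at -2.6 kcal/mol: unchanged to the tenth.

For the 315 pairs counted in this class, which 253 reactions make up, the same change of the kind of energy moves a barrier by 1.8 kcal/mol in the median and a pair's gap by 0.1 kcal/mol, sizes without sign; eight of ten gaps move by 0.3 kcal/mol or less; among the 144 pairs with a called gap in electronic energy the order is the same in the zero-point-corrected energy for 131, the other way round for none and too close to call for 13; the count takes in this pair too.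

Should a further pair of this class come up, the gap in the zero-point-corrected energy is estimated as the gap in electronic energy, plus or minus 0.3 kcal/mol in eight cases of ten; against a gap's 0.1 kcal/mol, a barrier's own median move is 1.8 kcal/mol: twice as much or more; none of these numbers says how accurate the harmonic treatment is.

Here the gap moves by 0.0 kcal/mol, which is within the allowance of 0.3 kcal/mol; the order of the two holds, with the 3-furyl member the lower in electronic energy as in the zero-point-corrected energy.

How often such an estimate holds was counted on some computed cases of the class; for further cases it may hold less often.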